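On the diene `CO/[CH:6]=[CH:4]\[CH:7]=[CH2:9]` a methoxy group sits on C6, at one end of the chain C6, C4, C7, C9, and C9 is a bare methylene end. The aldehyde `FC(F)[CH:8]=[O:2]` carries a difluoromethyl group on its carbonyl carbon C8. The aldehyde `c1coc([CH:8]=[O:2])n1` carries an oxazol-2-yl group on that same carbon, bonded through the ring carbon that stands between nitrogen and oxygen.

Two bonds form, C6-C8 and C9-O2, and the drawn product `CO[C@@H:6]1[CH:4]=[CH:7][CH2:9][O:2][C@H:8]1C(F)F` is a six-membered ring that holds O2. C8-O2, C4-C6 and C7-C9 drop to single bonds, and C4-C7 rises to a double bond. The group that varies stands directly on C8, one end of the new bond C6-C8.

What should that group do to the barrier? The forecaster reasoned that the diene would donate into the empty orbital of the carbonyl. It expected any group that left the carbonyl more electron-poor to lower the barrier. The forecaster argued that the two fluorines would pull electron density away and leave the carbonyl strongly polarized. It expected the oxazol-2-yl ring to withdraw electrons too. It reasoned that the ring's conjugation with the carbonyl would stabilise that aldehyde at the start and would be partly lost as C8 turned tetrahedral. The forecaster concluded that the difluoromethyl member would have the lower barrier, and it guessed how wide the gap between the two would be.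

Unless something else is named, an energy here is an electronic energy at ωB97M-V/def2-TZVP on geometries from B3LYP-D3(BJ)/def2-SVP in the gas phase and a barrier is counted from the separated molecules. On the order of the two barriers, the blind forecast that the difluoromethyl member would have the lower barrier holds: the barrier in electronic energy above the separated molecules at ωB97M-V/def2-TZVP//B3LYP-D3(BJ)/def2-SVP in the gas phase for the difluoromethyl member, 23.2 kcal/mol, is lower than that for the oxazol-2-yl member, 26.0 kcal/mol. The blind forecast of 3.0 kcal/mol for the gap by which the difluoromethyl member would lie below the other, both barriers taken in electronic energy above the separated molecules at ωB97M-V/def2-TZVP//B3LYP-D3(BJ)/def2-SVP in the gas phase, came out 0.2 kcal/mol too large, which counts as a hit. Between the two aldehydes, the barrier in electronic energy above the separated molecules at ωB97M-V/def2-TZVP//B3LYP-D3(BJ)/def2-SVP in the gas phase of the oxazol-2-yl member lies 2.8 kcal/mol above that of the difluoromethyl member.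

What do the two transition states look like? In both, the reacting atoms form a ring of six atoms, and both are endo. Charges are IAO charges and bond orders are Wiberg bond orders in the IAO basis, at B3LYP-D3(BJ)/def2-SVP.

The bond to ask about next is C6-C8, the new bond at the carbon that carries the group. The two members are about the same in the share of its change in bond order that C6-C8 has made, the charge on C6, the charge on C9, the charge on C8 and the charge on O2, all at the transition state.

The other new bond is C9-O2, which closes the ring at the carbonyl oxygen. The share of its change in bond order that C9-O2 has made at the transition state of the oxazol-2-yl member, 47%, is larger than that at the transition state of the difluoromethyl member, 38%.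

Where on the path do the two transition states stand? The transition state is central in both members.

Where does each reaction end? The reaction energy in electronic energy between the separate, relaxed molecules of the two sides at ωB97M-V/def2-TZVP//B3LYP-D3(BJ)/def2-SVP in the gas phase for the oxazol-2-yl member, -24.8 kcal/mol, is higher than that for the difluoromethyl member, -28.7 kcal/mol.

What do the barriers look like at the level that gave the geometries? The barrier in electronic energy above the separated molecules at B3LYP-D3(BJ)/def2-SVP in the gas phase for the oxazol-2-yl member, 21.1 kcal/mol, is higher than that for the difluoromethyl member, 17.4 kcal/mol.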